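The forecaster could see the two drawn structures, `[CH2:4]=[CH:3][O:5][C@H:6]([CH:9]=[CH2:8])OCC` and `CCO/C=C/CCC=O`, the list of bonds that change, and the boat shape of the six-atom ring of reacting atoms at the transition state. It saw no energy, no length and no bond order.

Anyone can read the bookkeeping off the drawing. C4-C8 forms and O5-C6 breaks. C3-O5 rises to a double bond and becomes the aldehyde, and C6-C9 rises to a double bond as well. C4-C3 drops to a single bond, and C9-C8 drops to a single bond. The ethoxy group sits on C6, the carbon that gives up its link to O5.

The forecaster reasoned from that ethoxy group. It thought that the lone pairs of the ethoxy oxygen would steady positive charge growing on C6 as the ether link loosens. The breaking was therefore expected to run ahead of the making, and the barrier was expected to come down relative to the bare system. The forecaster argued that the boat shape should cost energy against a chair, so that the two effects would roughly cancel. For the geometry it expected a clearly stretched O5-C6 and a still long C4-C8. The forecaster judged that advanced breaking and lagging forming would put the transition state in the middle of the path overall.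

Now to the optimised saddle point, starting with the bond that goes. The ether link starts with O5-C6 measuring 1.43 Å at the reactant end of the path, and at the top of the path the structure has O5-C6 measuring 2.08 Å at the transition state. The forecast of 2.10 Å for O5-C6 was 0.02 Å too long, which counts as a hit.

The new carbon-carbon contact comes next. The calculation finds C4-C8 measuring 2.56 Å, on its way to C4-C8 measuring 1.53 Å at the product end of the path. On this distance, the blind forecast of 2.35 Å for C4-C8 at the transition state was 0.21 Å too short.

Lengths alone do not tell how much bonding is present, and for that a convention is needed: the bond orders are of Wiberg's kind, in the IAO basis and the charges are IAO charges, at B3LYP-D3(BJ)/def2-SVP. With that in hand, the saddle point carries a bond order of 0.28 for O5-C6 at the transition state and a bond order of 0.23 for C4-C8. Put as progress, O5-C6 has covered 69% of the way to its product bond order, while C4-C8 has covered 23% of the way to its product bond order. As for the pair, on average the two forming and breaking bonds stand at 46% of their change in bond order. Where that leaves the saddle point along the path: the blind forecast that the transition state would be central holds: the transition state is central.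

What remains is the height of the climb. A word on how the energies are counted: barriers are counted from the reactant at its lowest located minimum; unless something else is named they are given in electronic energy, in the gas phase, at ωB97M-V/def2-TZVP//B3LYP-D3(BJ)/def2-SVP. The reaction as a whole comes with a -17.0 kcal/mol reaction energy in electronic energy between the separate, relaxed molecules of the two sides at ωB97M-V/def2-TZVP//B3LYP-D3(BJ)/def2-SVP in the gas phase. To get over the boat-shaped saddle point, the molecule faces a 32.8 kcal/mol barrier in electronic energy above the reactant at its lowest located minimum at ωB97M-V/def2-TZVP//B3LYP-D3(BJ)/def2-SVP in the gas phase. The blind forecast of 29.0 kcal/mol for the barrier in electronic energy above the reactant at its lowest located minimum at ωB97M-V/def2-TZVP//B3LYP-D3(BJ)/def2-SVP in the gas phase was 3.8 kcal/mol too low.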